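`[Pd:3](<-[C:2]1N(C(C)C)C=CN1C(C)C)([Cl:5])[C@@H:4]([CH2:6]c1ccccc1-c1c([O-])on[s+]1)C(OC)=O`

My organic partner is a methyl ester, and its carbon C4, next to the carbonyl, sits on Pd3. The neighbouring carbon C6 carries H6, another hydrogen and a benzene ring. Ortho to that link, the benzene ring bears a five-membered ring of two carbons, oxygen, nitrogen and sulfur. Its linking carbon stands between a positive sulfur and a carbon with a negative oxygen. Here is the step: `[Pd:3](<-[C:2]1N(C(C)C)C=CN1C(C)C)([Cl:5])[C@@H:4]([CH2:6]c1ccccc1-c1c([O-])on[s+]1)C(OC)=O>>[PdH:3]<-1(<-[C:2]2N(C(C)C)C=CN2C(C)C)([Cl:5])<-[CH:4](C(=O)OC)=[CH:6]1c1c(cccc1)-c1[s+]noc1[O-]`.

What happens here is the loss of a beta hydrogen from a palladium alkyl to the metal. At the start Pd3 holds a diisopropyl imidazolylidene carbene and chloride. The energies and structures stem from a neural network potential, OrbMol v2. Arrows mark ligand atoms that lend electrons to the metal, and arrows from neighbouring carbons stand together for one side-on hold. In the drawing Pd3-H6 forms while C6-H6 breaks; C6 joins Pd3 as part of the bound alkene.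

The drawing leaves some points open, and I take them in turn. Does the metal already touch anything beyond C4 in the starting form? The drawing leaves it out, but at the start H6 and C6 are already held by Pd3, an agostic contact. How do the groups sit around the metal? On Pd3, C4 lies opposite C2 at the start and the former H6 opposite Cl5 at the end; forms with the ligands rearranged were left out. How does the alkene lie once it forms? The bound alkene ends with its two groups on one side of the double bond.

Now the shape, point by point. How far has H6 left C6 at the top of the barrier? C6-H6 passes from 1.24 Å in the starting form to 1.67 Å at the top of the barrier. How far has it arrived at the metal? Pd3-H6 moves from 1.54 Å at the top of the barrier to 1.52 Å in the final form. Does the metal keep its hold on C6? In the starting form Pd3-C6 is 2.27 Å, at the top of the barrier 2.23 Å. What happens to the old bond from the metal to C4? Pd3-C4 passes from 2.07 Å in the starting form to 2.14 Å at the top of the barrier and to 2.23 Å in the final form. Does C4-C6 turn into the alkene bit by bit? C4-C6 is 1.41 Å at the top of the barrier, against 1.48 Å in the starting form and 1.37 Å in the final form. What do the other ligands do meanwhile? In the starting form Pd3-C2 is 2.07 Å, at the top of the barrier 2.04 Å, in the final form 2.00 Å. Pd3-Cl5 is 2.32 Å in the starting form, 2.37 Å at the top of the barrier and 2.42 Å in the final form.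

OrbMol v2 imitates ωB97M-V/def2-TZVPD, and a small network trained at this level on like steps corrected its electronic energies. What does the climb cost? Gas-phase electronic energy is meant, measured from the starting minimum, unless noted. The step takes a 2.1 kcal/mol barrier in electronic energy. The path started from one starting conformer. Beside it I set 1.3 kcal/mol as the free energy of activation at 298 K and one atmosphere (low modes after Grimme). The thermal terms were taken from the potential without the correction. How do the two ends compare? The end lies at -0.7 kcal/mol in electronic energy against the start, which counts as level. In free energy at 298 K, end minus start is -1.1 kcal/mol. How firm is this barrier? In one direction, forward or back, the barrier lies near the method's error. What stays out of these figures? The electronic energies hold no zero-point energy, and a hydrogen moves in this step.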